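Reacting atoms and what sits on them, read off the drawing: `CC(C)/[CH:5]=[S+:9]/[O-:7].CCOC(=O)[C:3]#[CH:2]>>CCOC(=O)[C:3]1=[CH:2][O:7][S:9][C@H:5]1C(C)C`. In the left-hand molecule, C5 carries one hydrogen and an isopropyl group and is double-bonded to S9. S9 has two neighbours, C5 and O7, and bears a formal positive charge, while the terminal O7 bears a formal negative charge. The partner is a terminal alkyne: C2 carries one hydrogen, C3 carries an ethyl ester group through its carbonyl carbon, and a triple bond joins C3 and C2. As drawn, from left to right, this step is a 1,3-dipolar cycloaddition of a sulfine (a thiocarbonyl oxide) to an alkyne.

The sulfine brings a chain of three atoms, C5, S9 and O7, and the alkyne brings two, C3 and C2. Two bonds form, both between the molecules. The new bond C5-C3 joins the carbon bearing the isopropyl group to the carbon bearing the ester group. The new bond O7-C2 joins the oxygen to the alkyne carbon that bears the hydrogen. C5-S9 drops to a single bond, and C3-C2 drops to a double bond. S9-O7 is drawn as a single bond on both sides of the arrow. At the saddle point, the reacting atoms form a ring of five atoms.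

New on the right is a neutral five-membered ring with oxygen and sulfur as neighbours. C5 is now a stereocentre, bearing hydrogen, the isopropyl group, S9 and C3. C3 still bears the ester group, and C2 bears its hydrogen and O7.

Gas phase, electronic energies, barriers from the separated molecules; the geometries come from B3LYP-D3(BJ)/def2-SVP. This step's barrier reads 15.9 kcal/mol at M06-2X/def2-TZVP and 15.7 kcal/mol at ωB97M-V/def2-TZVP, a move by -0.2 kcal/mol. Eight of ten of the 511 steps of its class computed alike show a move between -1.1 kcal/mol and +0.2 kcal/mol, with a median of -0.5 kcal/mol: this step lies inside that span. The class's median move, -0.5 kcal/mol, is small: what counts on a next step of this class computed alike is the allowance: the barrier at M06-2X/def2-TZVP with the median added came within 0.7 kcal/mol of the barrier at ωB97M-V/def2-TZVP in eight of ten or more of these steps. Held against this step: the sum, 15.4 kcal/mol, lies 0.3 kcal/mol from the barrier at ωB97M-V/def2-TZVP, 15.7 kcal/mol: inside the allowance.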